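The question: for the step `COC(=O)C[N+:9](=[CH2:3])[O-:1].C=CC[CH:6]=[CH2:8]>>C=CC[C@@H:6]1[O:1][N:9](CC(=O)OC)[CH2:3][CH2:8]1`, how high is the barrier, how long are the two forming bonds at the transition state, and where along the path does that transition state stand?

The forecaster saw the two structures, the bonds that change and the question, and it saw no number of the calculation. The step drawn here, read from left to right, is a 1,3-dipolar cycloaddition of a nitrone to an alkene. Partner A is `[CH2:3]=[N+:9]([O-:1])CC(=O)OC`, which bears O1, C3 and N9, and partner B is `C=CC[CH:6]=[CH2:8]`, which bears C6 and C8. In partner A, N9 carries O1, the methylene end C3 and a methylene that leads to the ester group. As drawn, N9 bears the positive formal charge and O1 the negative one. In partner B, C6 and C8 make up the double bond at one end of the chain: C8 is its terminal methylene, and C6 carries the allyl chain. The drawn product has the five-membered ring of O1, N9, C3, C8 and C6, closed by the two new bonds C3-C8 and O1-C6. The path treated here is the exo one.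

For the barrier, the forecaster reasoned that bringing two molecules together would add an entropic cost to the free energy of forming two sigma bonds from two pi systems. The forecaster expected C3-C8 to be the shorter forming bond at the transition state, since it took C8 for the more electrophilic end of the alkene (probably a mistaken premise, as the terminal carbon of an alkyl-substituted alkene is usually the more nucleophilic end). O1-C6 to the substituted carbon should stay longer. The forecaster pictured an early transition state, with both new bonds still long compared with their final lengths.

The energy comes first. What follows is free energy (low modes after Grimme, 1 atm) at ωB97M-V/def2-TZVP on geometries from B3LYP-D3(BJ)/def2-SVP in the gas phase, with each barrier counted from the separated molecules, wherever nothing else is named. The energy of the saddle point splits into what each partner pays to take its shape there and what the two regain from each other. The 14.2 kcal/mol of electronic energy to distort partner A, the 6.2 kcal/mol of electronic energy to distort partner B and the electronic interaction energy of -16.6 kcal/mol between them add up to the barrier of 3.8 kcal/mol in electronic energy above the separated molecules at B3LYP-D3(BJ)/def2-SVP in the gas phase. Free energy is what was asked, and for this step the calculation arrives at a barrier of 24.9 kcal/mol in free energy (low modes after Grimme, 1 atm) above the separated molecules at ωB97M-V/def2-TZVP//B3LYP-D3(BJ)/def2-SVP in the gas phase. The blind forecast of 25.5 kcal/mol for the barrier in free energy (low modes after Grimme, 1 atm) above the separated molecules at ωB97M-V/def2-TZVP//B3LYP-D3(BJ)/def2-SVP in the gas phase turned out 0.6 kcal/mol too high, which counts as a hit. The step as a whole comes with a reaction energy of -21.4 kcal/mol in free energy (low modes after Grimme, 1 atm) between the separate, relaxed molecules of the two sides at ωB97M-V/def2-TZVP//B3LYP-D3(BJ)/def2-SVP in the gas phase. The path has a single stage. Two pairings of frontier orbitals connect the partners, and the gap from the HOMO of partner A to the LUMO of partner B at B3LYP-D3(BJ)/def2-SVP, 6.1 eV, and the gap from the HOMO of partner B to the LUMO of partner A at B3LYP-D3(BJ)/def2-SVP, 6.1 eV, are about the same.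

The geometry of the saddle point comes next, and its optimised structure has C3-C8 measuring 2.19 Å at the transition state. The forecast of 2.18 Å for C3-C8 turned out 0.01 Å too short, which counts as a hit. For the bond at the allyl-bearing carbon, the optimised structure has O1-C6 measuring 2.18 Å. The forecast of 2.32 Å for O1-C6 turned out 0.14 Å too long, which counts as a hit. The finished ring has C3-C8 measuring 1.55 Å at the product end of the path and O1-C6 measuring 1.44 Å.

What remains is the position of the saddle point along the path. Bond orders are Wiberg bond orders in the IAO basis and charges are IAO charges, at B3LYP-D3(BJ)/def2-SVP. The forming bonds carry a C3-C8 bond order of 0.39 at the transition state and an O1-C6 bond order of 0.30. Of the bonds already present in the partners, the same geometry shows a C3-N9 bond order of 1.37, a C8-C6 bond order of 1.55 and an N9-O1 bond order of 1.22. How far have the forming bonds come? C3-C8 has covered 39% of the way to its product bond order, and O1-C6 has covered 32% of the way to its product bond order. The two forming bonds have made 35% of their change in bond order on average. The blind forecast that the transition state would be early holds: the saddle point is early.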